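Start with what sits on the reacting atoms, and take the left-hand molecule first, `C[CH:3]=[N+:4]=[N-:2]`. What do you find at its carbon? C3 carries a methyl group and one hydrogen, and a double bond ties it to N4. N4 bears the formal positive charge, and N2, at the end of the chain, bears the formal negative charge. Now the partner, `C/[CH:6]=[CH:8]/C=O`. Its carbon-carbon double bond joins C6 to C8. C6 carries a methyl group and one hydrogen; C8 carries a formyl group and one hydrogen. The methyl and formyl groups stand trans across that double bond as drawn. Here is the whole reaction: `C[CH:3]=[N+:4]=[N-:2].C/[CH:6]=[CH:8]/C=O>>C[C@H:3]1[N:4]=[N:2][C@H:6](C)[C@H:8]1C=O`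

The step drawn here, read from left to right, is a 1,3-dipolar cycloaddition of a diazo compound to an alkene.

Which atoms become bonded? You can read it off the labels: two bonds form, C3-C8 and N2-C6. The carbon of the diazo compound is joined to the alkene carbon with the formyl group, and the terminal nitrogen is joined to the alkene carbon with the methyl group. What becomes of the old double bonds? C3-N4 drops to a single bond, and C8-C6 drops to a single bond. And the nitrogen pair? N4 and N2 are drawn with a double bond on both sides of the arrow, but their formal charges are gone from the product, `C[C@H]1N=N[C@H](C)C1C=O`. What is new there is a ring of five atoms, made up of C3, N4, N2, C6 and C8. C3 now bears its methyl group, its hydrogen and the new link to C8; C6 bears its methyl group, its hydrogen and the new link to N2; C8 keeps its formyl group and hydrogen.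

Both barriers are electronic energies in the gas phase, counted from the separated molecules, on geometries from B3LYP-D3(BJ)/def2-SVP. At B3LYP-D3(BJ)/def2-SVP this step's barrier is 7.9 kcal/mol, at B3LYP-D3(BJ)/def2-TZVP 10.7 kcal/mol: a move by +2.8 kcal/mol. That move has a median of +2.9 kcal/mol in its class (633 steps computed alike) and runs from +2.1 kcal/mol to +4.3 kcal/mol in eight of ten: this step lies inside that span. In eight of ten or more of these steps the class's median, added to the barrier at B3LYP-D3(BJ)/def2-SVP, gave the barrier at B3LYP-D3(BJ)/def2-TZVP to within 1.4 kcal/mol: on a next step of the class computed alike allow for that much. Tried on this step: 10.8 kcal/mol expected, 10.7 kcal/mol found at B3LYP-D3(BJ)/def2-TZVP: off by 0.1 kcal/mol, inside the allowance.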